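`C/[N:8]=[N+:2](\C)[N-:7]C(=O)C(F)(F)F.C[Se][CH:3]=[CH2:4]>>C[Se][C@@H:3]1[N:8](C)[N:2](C)[N:7](C(=O)C(F)(F)F)[CH2:4]1`

`C/[N:8]=[N+:2](\C)[N-:7]C(=O)C(F)(F)F.C1CC1[CH:3]=[CH2:4]>>C[N:8]1[N:2](C)[N:7](C(=O)C(F)(F)F)[CH2:4][C@@H:3]1C1CC1`

Read from left to right, both reactions drawn here are of one class: each is a 1,3-dipolar cycloaddition of an azimine to an alkene.

What stays the same in both reactions is the azimine, a chain of three nitrogen atoms: N8, N2 and N7. N8 carries a methyl group and is joined by a double bond to N2. N2 carries a second methyl group and the formal positive charge. N7, joined to N2 by a single bond, carries a trifluoroacetyl group and the formal negative charge. The alkene in each reaction consists of a methylene end, C4, and a substituted carbon, C3, joined by a double bond.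

In both members, N8-C3 forms at one end of the azimine and N7-C4 forms at the other. C3-C4 drops to a single bond, as does N8-N2. No bond is drawn as breaking.

The one group that is changed sits on C3, an atom that gains a bond. In the methylseleno member, selenium joins C3 to a methyl group. In the cyclopropyl member, C3 is bonded to one carbon of a three-membered carbon ring.

Each product is a neutral five-membered ring, running N8, N2, N7, C4, C3 and back to N8. C3 is a stereocentre there, drawn with one configuration in each product, and it retains the varied group.

One set of geometries, from the gas phase, serves both media; for either member a barrier is the height above the separated molecules; at 1.0 kcal/mol or less a gap counts as too close to call; electronic energy and the level B3LYP-D3(BJ)/def2-SVP apply to every barrier here.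

In the gas phase one finds a barrier of 3.0 kcal/mol for the methylseleno member and of 2.4 kcal/mol for the cyclopropyl member: the two lie 0.6 kcal/mol apart, too close to call.

The barriers in a conductor-like polarizable continuum model of acetonitrile are 8.9 kcal/mol for the methylseleno member and 7.0 kcal/mol for the cyclopropyl member; the gap is 1.9 kcal/mol, and the lower barrier is the cyclopropyl member's.

Between the gas phase and the conductor-like model of acetonitrile the two barriers move by +5.9 kcal/mol (the methylseleno member) and +4.6 kcal/mol (the cyclopropyl member); the gap between the two, counted as the cyclopropyl member's barrier less the methylseleno member's, changes from -0.6 kcal/mol to -1.9 kcal/mol, by 1.3 kcal/mol.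

Taking the counted pairs of the class together, 133 pairs of 124 reactions, a barrier's move has a median size of 4.8 kcal/mol, a gap's move one of 1.0 kcal/mol, and eight of ten gaps move by no more than 1.9 kcal/mol; of the 78 pairs with a called gap in the gas phase the order is the same in the conductor-like model of acetonitrile for 51, the other way round for 3 and too close to call for 24; this pair is among those counted.

For a further pair of this class, the gap in the conductor-like model of acetonitrile is estimated as the gap in the gas phase, plus or minus 1.9 kcal/mol in eight cases of ten; against a gap's 1.0 kcal/mol, a barrier's own median move is 4.8 kcal/mol: twice as much or more; these numbers leave aside how near the continuum model comes to the truth.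

This pair's gap moves by 1.3 kcal/mol, within the allowance of 1.9 kcal/mol; too close to call in the gas phase, the pair's order is called in the conductor-like model of acetonitrile: the cyclopropyl member has the lower barrier.

How often such an estimate holds was counted on some computed cases of the class; for further cases it may hold less often.

On the same geometries the more reliable ωB97M-V/def2-TZVP gives gas-phase barriers of 11.4 kcal/mol for the methylseleno member and 10.1 kcal/mol for the cyclopropyl member.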